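Which bonds have to be made and broken in `C[Si:1](C)(C)[C:9](c1ccco1)=[O:4]>>C[Si:1](C)(C)[O:4][C:9]c1ccco1`, and what stands on each side of the arrow?

The step drawn here, read from left to right, is a 1,2-shift of silicon from carbon to oxygen in an acylsilane.

Si1-O4 has to be made and Si1-C9 has to be broken. On the left stands `C[Si:1](C)(C)[C:9](=[O:4])c1ccco1`, the acylsilane: C9 is a carbonyl carbon with three neighbours, namely Si1, O4 and a carbon of a furan ring, and O4 is bonded to C9 alone, by a double bond. The furan ring has five members, four carbons and one oxygen, and its carbon bonded to C9 is a direct neighbour of the ring oxygen. Si1 carries three methyl groups, and its fourth bond goes to C9. On the right stands `C[Si:1](C)(C)[O:4][C:9]c1ccco1`, in which O4 bridges Si1 and C9. In the same step C9-O4 drops to a single bond. C9 has two neighbours on this side, O4 and the furan carbon, and it carries no hydrogen: as drawn, it is a carbene carbon. Si1 has four bonds here too, three to its methyl groups and one to O4.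

One set of geometries, optimised at B3LYP-D3(BJ)/def2-SVP, serves both levels; by reaction energy is meant the difference between the reactant and the product, each at its lowest located minimum; electronic energies in the gas phase are used throughout. This step's reaction energy is 27.2 kcal/mol at B3LYP-D3(BJ)/def2-SVP and 23.0 kcal/mol at B3LYP-D3(BJ)/def2-TZVP: the reaction energy shifts by -4.2 kcal/mol. Over 105 counted steps of this class, the shift has a median of -3.7 kcal/mol, eight of ten from -4.2 kcal/mol to -3.3 kcal/mol; this step is among those counted and lies at the lower end of that span. Given a further step of the class, the class's rule gives its reaction energy at B3LYP-D3(BJ)/def2-TZVP as the one at B3LYP-D3(BJ)/def2-SVP less 3.7 kcal/mol, allowing 0.5 kcal/mol (how far the span above reaches from its median); such a margin covers the move from one level to the other and says nothing of the error left at the second. This step by the rule: 27.2 kcal/mol less 3.7 kcal/mol comes to 23.5 kcal/mol, where B3LYP-D3(BJ)/def2-TZVP gives 23.0 kcal/mol; the difference, 0.5 kcal/mol, is inside the margin.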